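`FC(F)(F)[N+:1]([BH3-:4])=[CH2:3]>>FC(F)(F)[N:1]([BH2:4])[CH3:3]`

`COc1ccc([N+:1]([BH3-:4])=[CH2:3])cc1>>COc1ccc([N:1]([BH2:4])[CH3:3])cc1`

One class holds both reactions shown: taken from left to right as drawn, either one is a hydride shift from boron to carbon in the Lewis adduct of a borane and an imine.

Same in both reactions: one molecule on the left-hand side, one on the right-hand side, and the same four named atoms, N1, C3, B4 and H4. On the left, in the trifluoromethyl member and the 4-methoxyphenyl member alike, N1 is bonded to B4 and doubly bonded to C3. N1 carries a formal positive charge and B4 a formal negative one. B4 holds three hydrogens, H4 among them, and C3 is a methylene end. On the right, both molecules have no formal charges, B4 holds two hydrogens and C3 is a methyl carbon. The new bond is H4-C3. B4-H4 is lost. C3-N1 drops to a single bond. The one group that is changed stands on N1, on both sides, so it is on an atom with a changing bond and next to C3 and B4. In the trifluoromethyl member it is a carbon with three fluorines, bonded directly to N1. In the 4-methoxyphenyl member a ring carbon is bonded directly to N1, and the methoxy group stands further off, at the ring position opposite.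

Lower means more negative or less positive, and a lower member is named only where the two differ by more than 1.0 kcal/mol; one definition serves both members: right-hand side less left-hand side, taken between the reactant and the product, each at its lowest located minimum; the structures of reactants and products were optimised once, at B3LYP-D3(BJ)/def2-SVP, and both levels use them; what is compared throughout is the electronic reaction energy in the gas phase.

Taken at B3LYP/def2-SVP, the reaction energy is -41.3 kcal/mol in the trifluoromethyl member's case and -30.6 kcal/mol in the 4-methoxyphenyl member's: a difference of 10.7 kcal/mol, and the trifluoromethyl member lies lower.

The trifluoromethyl member has a reaction energy of -41.1 kcal/mol at B3LYP-D3(BJ)/def2-SVP, the 4-methoxyphenyl member one of -30.4 kcal/mol; the two differ by 10.7 kcal/mol, with the trifluoromethyl member the lower.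

On paper, the 4-methoxyphenyl member's reaction forwards and the trifluoromethyl member's backwards add up to an exchange, whose energy is the 4-methoxyphenyl member's reaction energy less the trifluoromethyl member's.

The step from B3LYP/def2-SVP to B3LYP-D3(BJ)/def2-SVP changes the reaction energy of the trifluoromethyl member by +0.2 kcal/mol and that of the 4-methoxyphenyl member by +0.2 kcal/mol; the difference is +10.7 kcal/mol both times: unchanged to the tenth.

For this class the count runs over 130 pairs, which draw on 95 reactions: a pair's difference changes by a median of 0.2 kcal/mol, against 0.3 kcal/mol for a reaction energy alone, both as sizes; in eight pairs out of ten the change is 0.5 kcal/mol or less; for the 83 pairs that can be ranked at B3LYP/def2-SVP, the ranking at B3LYP-D3(BJ)/def2-SVP is the same in 78, reversed in none and too close to call in 5; this pair is one of the pairs counted for the class.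

In the case of one more pair from this class, the difference at B3LYP-D3(BJ)/def2-SVP can be put equal to the one at B3LYP/def2-SVP, a rule that is off by 0.5 kcal/mol or less eight times out of ten; the ranking is kept in 78 of 83 ranked pairs; a difference changes by 0.2 kcal/mol in the median, a reaction energy on its own shifts by 0.3 kcal/mol: more, though not twice as much; what is measured is the change of level, not the error of either level.

In this pair the difference is the same to the tenth at both settings, within the rule's 0.5 kcal/mol; the trifluoromethyl member stays the lower member, at B3LYP/def2-SVP and at B3LYP-D3(BJ)/def2-SVP.

How often such an estimate holds was counted on some computed cases of the class; for further cases it may hold less often.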